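Groups on the reacting atoms, as drawn in `C/[N:1]=[N+:5](\C)[N-:7]c1ccccc1Cl.Br[C:8]#[CH:4]>>C[N:1]1[N:5](C)[N:7](c2ccccc2Cl)[C:8](Br)=[CH:4]1`: methyl on N1, methyl on N5, an ortho-chlorophenyl ring on N7, bromine on C8, hydrogen on C4. The step drawn here, read from left to right, is a 1,3-dipolar cycloaddition of an azimine to an alkyne.

Notes on the partners. The azimine `C/[N:1]=[N+:5](\C)[N-:7]c1ccccc1Cl` is an open chain of three nitrogens, N1, N5 and N7. N1 carries its methyl group and a double bond to N5. N5, the central nitrogen, carries the second methyl group and the formal plus charge. N7 carries the formal minus charge and the aryl ring, and a single bond joins it to N5. The two ends of the chain carry different groups: methyl at N1, aryl at N7. Chlorine stands on the ring carbon next to the one bonded to N7. The alkyne `[CH:4]#[C:8]Br` has just two carbons, joined by the triple bond C4-C8. C8 bears bromine and C4 bears hydrogen, so this partner has two different ends as well.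

The pairing as drawn: N1 bonds to the hydrogen-bearing carbon C4, and N7 bonds to the bromine-bearing carbon C8. Two bonds form, N1-C4 and N7-C8, and none breaks. N1-N5 drops to a single bond. C4-C8 drops to a double bond. N5 stays between the chain ends and gains no new partner. Both methyl groups and the aryl ring take part in no bond change.

New in the product `C[N:1]1[CH:4]=[C:8](Br)[N:7](c2ccccc2Cl)[N:5]1C` is a five-membered ring, with the three nitrogens in a row closed by C4 and C8, and it carries no formal charges. C8 now bears bromine and N7; C4 bears hydrogen and N1.

Geometries from B3LYP-D3(BJ)/def2-SVP; on them electronic energies in the gas phase, barriers from the separated molecules.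

-1.3 kcal/mol: by so much this step's barrier moves from M06-2X/def2-TZVP, 22.8 kcal/mol, to ωB97M-V/def2-TZVP, 21.5 kcal/mol.

Its class, 255 steps computed alike, has a median of -0.9 kcal/mol for that change, with eight of ten from -1.7 kcal/mol to -0.2 kcal/mol: this step lies inside that span.

The barrier at M06-2X/def2-TZVP with the class's median added came within 0.8 kcal/mol of the barrier at ωB97M-V/def2-TZVP in eight of ten or more of these steps: allow for as much on a next step of the class.

For this step the sum is 21.9 kcal/mol and the barrier at ωB97M-V/def2-TZVP 21.5 kcal/mol: 0.4 kcal/mol apart, within the allowance.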